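`CC(=O)[N:6](C)[CH:9]=[CH2:4]`

Bonds to make and to change, by label, all among N6, C4 and C9: `CC(=O)[N:6](C)[CH:9]=[CH2:4]>>CC(=O)[N@@+:6]1(C)[CH2:4][CH-:9]1`. A carbon-nitrogen bond forms and a carbon-carbon double bond becomes a single bond: this pattern the step shares with the other members of its class, steps that start from one molecule, all from a public data set, all recomputed alike. In the steps of one class the same bonds change and the same ones share an atom; the members have at most 10 non-hydrogen atoms. The new bond is N6-C4, and C9-C4 drops to a single bond. The reactant is a neutral tertiary amide with three different substituents on nitrogen: N6 carries an acetyl group through its carbonyl carbon, a methyl group and a vinyl group. C9 is the inner carbon of that vinyl group, bonded to N6 and bearing one hydrogen. C4 is its methylene end, bearing two hydrogens and bonded to no heavy atom but C9. N6 has to bond to the carbon one atom beyond the one it already holds, and no second molecule takes part. At the saddle point the reacting atoms N6, C4 and C9 form a ring of three atoms. The product holds a three-membered ring of nitrogen and two carbons. N6 now bears a formal positive charge, with the acetyl and methyl groups outside the ring, and it is drawn as a stereocentre. C9 bears one hydrogen and a formal negative charge, and C4 is a ring methylene. Electronic energies in the gas phase, barriers from the minimum at the reactant end of the path; both levels on geometries from B3LYP-D3(BJ)/def2-SVP. This step's barrier is 87.2 kcal/mol at M06-2X/def2-TZVP and 86.3 kcal/mol at ωB97M-V/def2-TZVP: it moves by -0.9 kcal/mol. The 96 steps of its class computed alike show -1.2 kcal/mol in the median for that change, eight of ten between -2.0 kcal/mol and 0.0 kcal/mol: this step lies inside that span. For a next step computed alike expect the barrier at ωB97M-V/def2-TZVP within 1.2 kcal/mol of its barrier at M06-2X/def2-TZVP plus the class's median: in the class itself that held for eight of ten or more of the steps. Taken as it is, this step's barrier at M06-2X/def2-TZVP misses the one at ωB97M-V/def2-TZVP by 0.9 kcal/mol; once the median is added the distance is 0.3 kcal/mol (the sum: 86.0 kcal/mol): within the allowance. This step belongs to the 96 steps counted.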